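`COC(=O)C[C:3]1=[CH:5][C@@H:1](C)[C:9](=[O:8])[CH2:7]1>>COC(=O)C[C:3](/[CH:5]=[CH:1]/C)=[CH2:7].[C-:9]#[O+:8]`

`C[C@H:1]1[CH:5]=[C:3](C=O)[CH2:7][C:9]1=[O:8]>>C/[CH:1]=[CH:5]/[C:3](C=O)=[CH2:7].[C-:9]#[O+:8]`

Taken from left to right as drawn, each of the two reactions is a cheletropic loss of carbon monoxide from a cyclic ketone to a diene.

Both reactions share one skeleton and one set of bond changes. Each left-hand side is a single molecule, a five-membered cyclic ketone with one double bond in the ring. Its ring runs C1, C5, C3, C7, C9; C9 is the carbonyl carbon, bearing O8, C1 bears a methyl group, and C5 and C3 share the double bond. Each right-hand side is two molecules: an open-chain diene and carbon monoxide, which holds C9 and O8. C1-C9 and C7-C9 break, and the ring is gone. C1-C5 rises to a double bond, C3-C7 rises to a double bond, and C5-C3 drops to a single bond. C9-O8, double on the left-hand side, is a triple bond on the right-hand side. The one group that differs stands on C3: a (methoxycarbonyl)methyl group in the (methoxycarbonyl)methyl member, a formyl group in the formyl member. On the left-hand side C3 is a ring atom of the double bond, with C5 and C7 as neighbours, and C1 and C9 lie two bonds from it. On the right-hand side the group stands on the diene carbon C3, joined to C5 and C7, itself an atom whose bonds change.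

A difference of 1.0 kcal/mol or less is too close to call; above that, the lower reaction energy is the more negative or less positive one; structures are not part of the comparison: reactants and products are the gas-phase ones in both media; a reaction energy is, for both members, the difference between the separate, relaxed molecules of the two sides, left-hand side subtracted from right-hand side; the reaction energies compared are electronic ones, from the single level B3LYP-D3(BJ)/def2-SVP.

In the gas phase, 28.1 kcal/mol is computed as the reaction energy of the (methoxycarbonyl)methyl member, 28.5 kcal/mol as that of the formyl member: too close to call, the difference being 0.4 kcal/mol.

In a conductor-like polarizable continuum model of acetonitrile the reaction energy of the (methoxycarbonyl)methyl member is 30.1 kcal/mol and that of the formyl member 31.5 kcal/mol; the (methoxycarbonyl)methyl member's reaction energy is the lower of the two, by 1.4 kcal/mol.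

The difference, the formyl member's reaction energy less the (methoxycarbonyl)methyl member's, is itself a reaction energy: that of a formal exchange, the formyl member's reaction run forwards and the (methoxycarbonyl)methyl member's run backwards.

Between the gas phase and the conductor-like model of acetonitrile the shifts in reaction energy are +2.0 kcal/mol for the (methoxycarbonyl)methyl member, +3.0 kcal/mol for the formyl member; with its sign, the difference is +0.4 kcal/mol before and +1.4 kcal/mol after the change, 1.0 kcal/mol apart.

From 264 reactions of this class 320 pairs were formed and counted: one reaction energy shifts by 2.3 kcal/mol and a pair's difference by 0.4 kcal/mol (median sizes); in eight pairs out of ten the difference changes by 0.9 kcal/mol at most; 192 pairs can be ranked in the gas phase, and in the conductor-like model of acetonitrile the ranking is unchanged in 175, reversed in none and lost, as too close, in 17; the pairs counted for the class include this pair.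

On a further pair from this class, no correction is applied: the difference in the gas phase is taken over in the conductor-like model of acetonitrile, and eight times out of ten that misses by 0.9 kcal/mol or less; of the 192 ranked pairs the ranking survives in 175; single reaction energies are shifted at least twice as much, 2.3 kcal/mol against 0.4 kcal/mol in the median; what is measured is the change of medium, not the error of the continuum model.

The rule, applied to this pair, misses by 1.0 kcal/mol, outside the 0.9 kcal/mol allowed; the call is too close in the gas phase; in the conductor-like model of acetonitrile the lower reaction energy belongs to the (methoxycarbonyl)methyl member.

How often such an estimate holds was counted on some computed cases of the class; for further cases it may hold less often.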